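The question is which molecules meet in this step, and which bonds between which named atoms are new or gone on the product side. As drawn in `c1ccc([C:6]#[CH:9])nc1.C[S:4][OH:5]>>C[S@:4]([C:6](c1ccccn1)=[CH2:9])=[O:5]`, C6 carries a pyridine ring, joined through the ring carbon next to the ring nitrogen, and C9 carries one hydrogen of its own, while S4 carries a methyl group and O5, and O5 carries H5. As drawn, from left to right, this step is a syn addition of a sulfenic acid to an alkyne over five centres, giving the vinyl sulfoxide.

On the left stand two molecules: an ethynylpyridine, whose alkyne carbons are C6 and C9, and a sulfenic acid, whose sulfur bears the hydroxyl oxygen. On the right stands one molecule, the sulfoxide, in which S4 bears the methyl group, O5 and C6. New on the product side are C6-S4, which joins sulfur to the alkyne carbon that bears the ring, and C9-H5. Gone is O5-H5: H5 passes from O5 to C9. C9-C6 is drawn triple on the left and double on the right. C9 ends as a methylene end with two hydrogens. The sulfur-oxygen link, single in the acid, is drawn double in the sulfoxide. S4 is drawn with a defined configuration.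

The geometries come from B3LYP-D3(BJ)/def2-SVP and stay the same at both levels; by reaction energy is meant the difference between the separate, relaxed molecules of the two sides; electronic energies in the gas phase are used throughout. At M06-2X/def2-TZVP this step's reaction energy is -31.7 kcal/mol; at ωB97M-V/def2-TZVP it is -34.4 kcal/mol; the shift is -2.7 kcal/mol. Over 289 counted steps of this class, shifts run from -3.4 kcal/mol to -2.6 kcal/mol in eight cases of ten, with a median of -2.9 kcal/mol; among those counted, this step lies inside that span. Given a further step of the class, the class's rule gives that step's reaction energy at ωB97M-V/def2-TZVP as the one at M06-2X/def2-TZVP less 2.9 kcal/mol, usually to within 0.5 kcal/mol (how far that span reaches from its median); that margin is on the change of level alone. On this step: -31.7 kcal/mol less 2.9 kcal/mol gives -34.6 kcal/mol; at ωB97M-V/def2-TZVP the calculation gives -34.4 kcal/mol, a gap of 0.2 kcal/mol, inside the margin.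

How often such an estimate holds was counted on some computed cases of the class; for further cases it may hold less often.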